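`[CH:5]#[N+:4][CH2-:7].O=[N+]([O-])/[CH:6]=[CH:1]/C1CC1>>O=[N+]([O-])[C@@H:6]1[CH:5]=[N:4][CH2:7][C@H:1]1C1CC1`

`[CH:5]#[N+:4][CH2-:7].CC/[CH:1]=[CH:6]/[N+](=O)[O-]>>CC[C@@H:1]1[CH2:7][N:4]=[CH:5][C@H:6]1[N+](=O)[O-]`

Taken from left to right as drawn, each of the two reactions is a 1,3-dipolar cycloaddition of a nitrile ylide to an alkene.

Both the cyclopropyl member and the ethyl member start from the same nitrile ylide, which has its triple bond at C5 and its methylene end C7 on N4. Beside this ylide, the left-hand side of each member has an alkene with the double bond C6-C1 and a nitro group on C6. The right-hand side of each member is one molecule, a five-membered ring with one nitrogen atom. This ring joins C5, N4, C7, C1 and C6 in that sequence. Two bonds form in both members: C5-C6 and C7-C1. C6-C1 drops to a single bond, and the triple bond of the ylide appears as a double bond between the same two atoms in the ring. The two members differ in one group, the one on C1. In the cyclopropyl member that group is a cyclopropyl ring, and in the ethyl member it is an ethyl group. On the left-hand side the group is attached to C1, an alkene carbon of C6-C1. On the right-hand side it is attached to the same atom, now a ring carbon that holds the new bond C7-C1.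

Reactants and products keep the structures optimised at B3LYP-D3(BJ)/def2-SVP, at whichever level their energy is computed; lower means more negative or less positive, and a lower member is named only where the two differ by more than 1.0 kcal/mol; either member's reaction energy is a difference between the separate, relaxed molecules of the two sides: right-hand side less left-hand side; gas phase and electronic energy are common to the four reaction energies.

Taken at B3LYP-D3(BJ)/def2-SVP, the reaction energy is -67.2 kcal/mol in the cyclopropyl member's case and -68.7 kcal/mol in the ethyl member's; the difference comes to 1.5 kcal/mol, and the lower value belongs to the ethyl member.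

At B3LYP-D3(BJ)/def2-TZVP the cyclopropyl member shows a reaction energy of -61.3 kcal/mol, the ethyl member one of -63.4 kcal/mol; the difference comes to 2.1 kcal/mol, and the lower value belongs to the ethyl member.

On paper, the ethyl member's reaction forwards and the cyclopropyl member's backwards add up to an exchange, whose energy is the ethyl member's reaction energy less the cyclopropyl member's.

The step from B3LYP-D3(BJ)/def2-SVP to B3LYP-D3(BJ)/def2-TZVP changes the reaction energy of the cyclopropyl member by +5.9 kcal/mol and that of the ethyl member by +5.3 kcal/mol; the difference between the two changes by 0.6 kcal/mol, from -1.5 kcal/mol to -2.1 kcal/mol.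

For 328 counted pairs from 315 reactions of the class, by size, reaction energies shift by 5.0 kcal/mol in the median and differences change by 0.5 kcal/mol; eight in ten differences change by no more than 1.1 kcal/mol; 225 pairs can be ranked at B3LYP-D3(BJ)/def2-SVP, and at B3LYP-D3(BJ)/def2-TZVP the ranking is unchanged in 195, reversed in none and lost, as too close, in 30; the pairs counted for the class include this pair.

Looking ahead to the next pair of this class, no correction is applied: the difference at B3LYP-D3(BJ)/def2-SVP is taken over at B3LYP-D3(BJ)/def2-TZVP, and eight times out of ten that misses by 1.1 kcal/mol or less; the ranking is kept in 195 of 225 ranked pairs; for a single reaction energy the median shift is 5.0 kcal/mol: at least twice a difference's 0.5 kcal/mol; whether either level is right in itself, these counts do not say.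

For this pair the rule is off by 0.6 kcal/mol, a miss within the 1.1 kcal/mol that covers eight pairs in ten; the ranking is the same both times: the ethyl member lies lower at B3LYP-D3(BJ)/def2-SVP and at B3LYP-D3(BJ)/def2-TZVP.

How often such an estimate holds was counted on some computed cases of the class; for further cases it may hold less often.

With the geometries unchanged, a better level, ωB97M-V/def2-TZVP, gives reaction energies of -73.6 kcal/mol for the cyclopropyl member and -74.8 kcal/mol for the ethyl member.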